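`[CH3:3][OH:5].FC(F)(F)[C:2](C1OCCO1)=[O:7]>>[CH2:3]=[O:5].FC(F)(F)[C@H:2](C1OCCO1)[OH:7]`

`[CH3:3][OH:5].CC(C)C[C:2](C(F)(F)F)=[O:7]>>[CH2:3]=[O:5].CC(C)C[C@@H:2](C(F)(F)F)[OH:7]`

Read from left to right, both reactions drawn here are of one class: each is an uncatalysed transfer of two hydrogens from an alcohol to a carbonyl group.

Same in both the 1,3-dioxolan-2-yl member and the isobutyl member: the alcohol is methanol, and the carbonyl partner is a ketone with a trifluoromethyl group on its carbonyl carbon C2. In methanol, C3 is the carbon, O5 the oxygen, H5 the hydroxyl hydrogen and H3 one of the three hydrogens on C3. In the ketone, O7 is the carbonyl oxygen. Bonds, identical for both members: H3-C2 forms and H5-O7 forms, while H3-C3 breaks and O5-H5 breaks. C3-O5 rises to a double bond, and C2-O7 drops to a single bond. The one thing changed is the other substituent on C2, and C2 is the atom that takes up H3, so the varied group sits directly on a reacting atom. The 1,3-dioxolan-2-yl group is a five-membered ring of three carbons and two oxygens, attached through the ring carbon between the two oxygens. The isobutyl group is a branched chain of four carbons, attached through its methylene end. Products in both members: formaldehyde from methanol, and from the ketone a secondary alcohol whose C2 carries the former H3, the hydroxyl group made of O7 and the former H5, the trifluoromethyl group and the varied group.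

Either member's barrier starts from the separated molecules; two barriers that lie 1.0 kcal/mol or less apart count as too close to call; one set of geometries, from B3LYP-D3(BJ)/def2-SVP, serves both levels; the kind of energy and the medium stay the same throughout: electronic energy, in the gas phase.

The 1,3-dioxolan-2-yl member's barrier stands at 18.9 kcal/mol and the isobutyl member's at 24.9 kcal/mol at B3LYP/def2-SVP; the gap is 6.0 kcal/mol, and the lower barrier is the 1,3-dioxolan-2-yl member's.

At B3LYP-D3(BJ)/def2-SVP one finds a barrier of 13.8 kcal/mol for the 1,3-dioxolan-2-yl member and of 19.9 kcal/mol for the isobutyl member: the two lie 6.1 kcal/mol apart, and the 1,3-dioxolan-2-yl member has the lower barrier.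

From B3LYP/def2-SVP to B3LYP-D3(BJ)/def2-SVP the 1,3-dioxolan-2-yl member's barrier moves by -5.1 kcal/mol and the isobutyl member's by -5.0 kcal/mol; the gap between the two, counted as the isobutyl member's barrier less the 1,3-dioxolan-2-yl member's, changes from +6.0 kcal/mol to +6.1 kcal/mol, by 0.1 kcal/mol.

Taking the counted pairs of the class together, 250 pairs of 226 reactions, 5.2 kcal/mol is the median size of a barrier's move and 0.6 kcal/mol that of a gap's; eight of ten gaps move by 1.2 kcal/mol or less; 144 of the pairs have a gap that is called at B3LYP/def2-SVP: at B3LYP-D3(BJ)/def2-SVP the order is kept in 111 of these, turned round in none and too close to call in 33; this pair is one of those counted.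

When a further pair of the class is taken up, carry the gap over from B3LYP/def2-SVP to B3LYP-D3(BJ)/def2-SVP unchanged and allow 1.2 kcal/mol, which covers eight cases of ten; a single barrier is another matter: its median move, 5.2 kcal/mol, is at least twice the gap's, 0.6 kcal/mol; none of these numbers says how accurate either level is.

Here the gap moves by 0.1 kcal/mol and so lies within the 1.2 kcal/mol that eight of ten keep; the order of the two holds, with the 1,3-dioxolan-2-yl member the lower at B3LYP/def2-SVP as at B3LYP-D3(BJ)/def2-SVP.

How often such an estimate holds was counted on some computed cases of the class; for further cases it may hold less often.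

B3LYP-D3(BJ)/def2-SVP puts the barriers too low: on the same geometries ωB97M-V/def2-TZVP gives 23.6 kcal/mol for the 1,3-dioxolan-2-yl member and 29.7 kcal/mol for the isobutyl member.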